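What do the structures settle before any number enters? In `[O:4]=[C:1]=CCl` the carbon next to C1 carries a chlorine and a hydrogen, and C1 stands between that carbon and O4. C1 has no other neighbour. In `C[C:9](=[C:3]=O)C(C)C` a methyl group and an isopropyl group sit on C9. C9 is doubly bonded to C3, and C3 carries the oxygen of that ketene.

The step drawn here, read from left to right, is a [2+2] cycloaddition of two ketenes to a 4-alkylidene beta-lactone (the diketene type).

The product as drawn holds a four-membered ring. Two bonds form: C9-C1 forms, and C3-O4 forms. C9-C3 drops to a single bond, and C1-O4 drops to a single bond. The chlorine-bearing carbon stays outside the ring, doubly bonded to C1, and C3 keeps its own oxygen as a carbonyl group. C9 ends with four carbon neighbours: the methyl carbon, the isopropyl carbon, C1 and C3.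

What could one expect from that drawing alone? The forecaster reasoned that the alkyl groups would push electron density onto C9 and make it nucleophilic. It reasoned that the chlorine would leave C1 strongly electrophilic. The forecaster concluded that C9 should attack C1 ahead of any bonding between O4 and C3. That attack should build positive character on C3 and negative character on O4. Only then should O4 swing onto C3 and close the ring. The forecaster pictured a single saddle point on a path of two stages: bond formation, then ring closure. The forecaster judged that the transition state would be central. It expected the new quaternary centre at C9 to raise the barrier. It expected the good match between the two partners to lower the barrier.

Each of these claims needs a number before it counts for anything, and each number needs a stated convention. The level is B3LYP-D3(BJ)/def2-SVP in the gas phase and the energies are given in electronic energy, unless something else is named; a barrier is counted from the complex of the two partners. The bond orders are of Wiberg's kind, in the IAO basis and the charges are IAO charges.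

What is there to look at along the path? Two gaps, and the energy beside them. Take C9-C1 and C3-O4 near the reactant end.

1% into the stretch of the path in which the bonds change, the electronic energy at B3LYP-D3(BJ)/def2-SVP in the gas phase stands at 5.8 kcal/mol above the complex of the two partners; C9-C1 is 2.54 Å long (bond order 0.09), C3-O4 is 2.94 Å long (0.02).

Where, then, does the highest point come? The transition state comes at 51% of the stretch of the path in which the bonds change. The blind forecast that the transition state would be central holds: judged by how far the bond changes have come, the transition state is central.

How high is that point? The calculation arrives at a barrier in electronic energy above the complex of the two partners at B3LYP-D3(BJ)/def2-SVP in the gas phase that comes to 15.5 kcal/mol. Beside it stands a barrier in electronic energy above the complex of the two partners at ωB97M-V/def2-TZVP//B3LYP-D3(BJ)/def2-SVP in the gas phase that comes to 13.8 kcal/mol. The blind forecast of 22.0 kcal/mol for the barrier in electronic energy above the complex of the two partners at B3LYP-D3(BJ)/def2-SVP in the gas phase came out 6.5 kcal/mol too high.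

A sceptic still has to ask about the two new bonds. Do they change in one go, or one after the other? The blind forecast that C9-C1 would change before C3-O4 along the path holds: along the path C9-C1 changes before C3-O4. A position on the path can be given for each bond. C9-C1 reaches half of its change at 36% of the stretch of the path in which the bonds change, and C3-O4 reaches half of its change at 75% of that stretch. At the transition state, C9-C1 is further along than C3-O4.

Does that sequence divide the path into parts? The blind forecast that the path would run in two stages does not hold: the path has a single stage.

One more look is needed, at the two ring bonds near the far end of the stretch.

99% into the stretch of the path in which the bonds change, the electronic energy at B3LYP-D3(BJ)/def2-SVP in the gas phase stands at 13.9 kcal/mol below the complex of the two partners; C9-C1 is 1.52 Å long (bond order 0.94), C3-O4 is 1.44 Å long (0.90). The point at 99% of that stretch is not the path's end: its energy stands 17.6 kcal/mol above the minimum at the product end of the path. The step carries a reaction energy of -31.5 kcal/mol in electronic energy between the minima at the two ends of the path at B3LYP-D3(BJ)/def2-SVP in the gas phase.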